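`C[N+:4]([B-:8](F)(F)[CH2:5][C:1](c1ccc(C#N)cc1)=[CH2:9])=[CH2:2]`

Take two bonds, C9-C2 to be made and C5-B8 to be broken, and keep them in view as you read this step: `C[N+:4]([B-:8](F)(F)[CH2:5][C:1](c1ccc(C#N)cc1)=[CH2:9])=[CH2:2]>>C[N:4]([B:8](F)F)[CH2:2][CH2:9][C:1](c1ccc(C#N)cc1)=[CH2:5]`. The step drawn here, read from left to right, is a transfer of the allyl group from boron to the imine carbon within the adduct of an allylborane with an imine, over a ring of six, giving an aminoborane. What do you have on the left? You have one neutral molecule, `[CH2:9]=[C:1]([CH2:5][B-:8](F)(F)[N+:4](=[CH2:2])C)c1ccc(C#N)cc1`, with a formal plus charge on N4 and a formal minus charge on B8. Which atoms make up the allyl group? There are three: C5, the methylene carbon bonded to boron; C1, the central carbon; and C9, the methylene end of the carbon-carbon double bond. Where does that group have to reach? Its target is C2, the methylene end of the carbon-nitrogen double bond. What else sits at the reacting atoms? N4 carries a methyl group, B8 carries two fluorines, and C1 carries a benzene ring with a cyano group in the para position. What do you have on the right? You again have one molecule, `[CH2:5]=[C:1]([CH2:9][CH2:2][N:4](C)[B:8](F)F)c1ccc(C#N)cc1`, and it bears no formal charge on N4 or B8. Which bond is new? C9-C2 forms, joining the two methylene ends you met on the left. Which bond is gone? C5-B8 is lost. What happens to the double bonds? N4-C2 drops to a single bond, C9-C1 drops to a single bond, and C1-C5 rises to a double bond. C5 is now a methylene end, and C9 ties the allyl group to C2. A single level serves throughout, B3LYP-D3(BJ)/def2-SVP in the gas phase, for geometries and harmonic frequencies too; the class is one in which one molecule becomes another; for both reaction energies the reactant side's energy is taken off the product side's: a difference between the reactant and the product, each at its lowest located minimum. In electronic energy the reaction energy is -23.9 kcal/mol, with zero-point energy -22.0 kcal/mol: this step's correction comes to +1.9 kcal/mol. With the count of molecules unchanged no vibration is won from free motion or lost to it; each vibration holds zero-point energy even at absolute zero, and the correction comes from how stiff the vibrations are on either side. For the 14,077 computed steps of whatever class in which one molecule becomes another, the largest with 26 non-hydrogen atoms, around a median of 0.0 kcal/mol, four in five of the corrections lie from -0.9 kcal/mol to +1.8 kcal/mol; so a step of no known class is estimated by its electronic reaction energy unchanged, with 1.8 kcal/mol as the margin. Counting this class alone, 42 steps give a median correction of +1.8 kcal/mol, four in five between +1.4 kcal/mol and +2.2 kcal/mol; the step told here stands inside that range. Knowing the class sharpens the estimate: add 1.8 kcal/mol to the electronic reaction energy of a further step to reach the one with zero-point energy, margin 0.4 kcal/mol, as far as that range reaches from the median; both margins are on the correction between the two kinds of energy, neither on the level's own error. Worked on this step, the rule by the count of molecules keeps -23.9 kcal/mol; computed: -22.0 kcal/mol; 1.9 kcal/mol apart, outside the count's margin of 1.8 kcal/mol. The class's rule on this step: -23.9 kcal/mol plus 1.8 kcal/mol gives -22.1 kcal/mol, 0.1 kcal/mol from the computed -22.0 kcal/mol, inside the class's margin of 0.4 kcal/mol; here the class's rule comes nearer.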